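`CC(C)Oc1ccc(-[c:8]2[n:1][n:3][n:4](C)[n:5]2)cc1`

The five-membered ring holds one carbon, C8, and four nitrogens, N1, N3, N4 and N5. C8 carries a benzene ring with an isopropoxy group in the para position, and N4 carries a methyl group. N1 and N3 carry no group and sit side by side in the ring, between C8 and N4. The reaction as drawn is `CC(C)Oc1ccc(-[c:8]2[n:1][n:3][n:4](C)[n:5]2)cc1>>CC(C)Oc1ccc([C:8]#[N+:5][N-:4]C)cc1.[N:1]#[N:3]`.

As drawn, from left to right, this step is a loss of dinitrogen from a 2,5-disubstituted tetrazole to a nitrile imine.

Which bonds go? Two bonds break, C8-N1 and N4-N3, so N1 and N3 leave as dinitrogen. C8, N5 and N4 stay joined, with the aryl group on C8 and the methyl group on N4. The drawing of that fragment has a triple bond between C8 and N5 and a negative charge on N4.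

What could be foreseen for the height of the climb? The forecaster reasoned that the stable ring must lose its stabilisation before dinitrogen can separate. The forecaster judged the height of the barrier from that loss.

What of the sequence of the two breaking bonds? The forecaster reasoned that single bonds between nitrogen atoms are weak. The forecaster argued that the lone pair on N4 pushes toward the new multiple bond to N5. The forecaster thought that conjugation with the aryl ring reinforces C8-N1. N4-N3 would then give way ahead of C8-N1.

And the place and shape of the crossing? The forecaster judged the step uphill in electronic energy, so it reasoned that the transition state should resemble the separating fragments and be late. The forecaster pictured both bonds breaking in a single motion, and it concluded that the path would run in one stage.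

Now the path itself. Barriers are counted from the minimum at the reactant end of the path; unless something else is named they are given in electronic energy, in the gas phase, at B3LYP-D3(BJ)/def2-SVP. Throughout, the bond orders are of Wiberg's kind, in the IAO basis. The bonds to look at are C8-N1 and N4-N3, and on the climb at 25% of the stretch of the path in which the bonds change the electronic energy at B3LYP-D3(BJ)/def2-SVP in the gas phase is 30.0 kcal/mol above the minimum at the reactant end of the path, with C8-N1 at 1.43 Å (bond order 1.09), N4-N3 at 1.80 Å (0.76).

How high is the saddle point? The calculation gives a 43.9 kcal/mol barrier in electronic energy above the minimum at the reactant end of the path at B3LYP-D3(BJ)/def2-SVP in the gas phase. Beside it stands a 51.2 kcal/mol barrier in electronic energy above the minimum at the reactant end of the path at ωB97M-V/def2-TZVP//B3LYP-D3(BJ)/def2-SVP in the gas phase. The blind forecast of 42.0 kcal/mol for the barrier in electronic energy above the minimum at the reactant end of the path at B3LYP-D3(BJ)/def2-SVP in the gas phase came out 1.9 kcal/mol too low, which counts as a hit.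

Where does the transition state lie? The transition state comes at 54% of the stretch of the path in which the bonds change. On its position, the blind forecast that the transition state would be late holds: judged by how far the bond changes have come, the transition state is late.

Do the two bonds change at one time or in sequence? N4-N3 reaches half of its change at 32% of the stretch of the path in which the bonds change, and C8-N1 reaches half of its change at 46% of that stretch. The blind forecast that N4-N3 would change before C8-N1 along the path has the numbers leaning in its favour: they put N4-N3 ahead, though not by enough on every measure for a firm call. The forecast that the path would run in one stage holds: along the path the bonds change in one stage.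

Beyond the saddle point, look again at C8-N1 and N4-N3: at 97% of the stretch of the path in which the bonds change the electronic energy at B3LYP-D3(BJ)/def2-SVP in the gas phase is 31.7 kcal/mol above the minimum at the reactant end of the path, with C8-N1 at 2.41 Å (bond order 0.09), N4-N3 at 2.54 Å (0.08). At 97% of that stretch the path is not yet at its end: the energy there lies 6.9 kcal/mol above the minimum at the product end of the path. For the step as a whole the calculation finds a 24.8 kcal/mol reaction energy in electronic energy between the minima at the two ends of the path at B3LYP-D3(BJ)/def2-SVP in the gas phase.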